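I start with what the forecaster could see. It had the two drawn structures, the list of bonds that change, the method and the question. It had no energy, no length and no bond order from the calculation.

Let me set the scene myself. The reaction is `[H]/[N:5]=[C:7](\C)[NH2:8].C[C:2]1=[CH:9]C1>>[H]/[N:8]=[C:7](\C)[NH:5][C:2]1(C)C[CH2:9]1`. To name the players, partner A is `[H]/[N:5]=[C:7](\C)[NH2:8]`, which bears H8, N5, C7 and N8, and partner B is `C[C:2]1=[CH:9]C1`, which bears C2 and C9. Partner B is a three-membered carbon ring with one double bond, and C2 carries a methyl group. Partner A has two nitrogens joined through C7, which also carries a methyl group. As drawn, N5 is the imine nitrogen and N8 the amino nitrogen that holds H8.

What must happen? C2-N5 forms. C9-H8 forms. N8-H8 breaks. In the drawing C7-N5 drops to a single bond. C7-N8 rises to a double bond. C2-C9 drops to a single bond. I trace the reacting atoms: N5, C7, N8, H8, C9, C2. That is a ring of six atoms at the transition state.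

Now the forecast. The forecaster reasoned that a six-membered cyclic arrangement should be relaxed compared with a four-centre one. It reasoned that opening the ring double bond of the cyclopropene would release much energy, and that the alkene carbons would rehybridise willingly. The forecaster thought the amidine would shuttle the proton at small cost. From this it expected a moderate barrier for a neutral, uncatalysed addition. The forecaster pictured the proton transfer to C9 running somewhat in front of the bond to nitrogen. It therefore expected the carbon-nitrogen contact to be still long at the saddle point, and it expected the carbon-hydrogen bond to be about midway. The forecaster argued that the energy release would be partly offset by the need to break the N-H bond, so it guessed a central transition state.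

On to the calculation. I take geometry before energy. I look at the nitrogen attack on C2, and the optimised saddle point has a C2-N5 distance of 1.95 Å at the transition state. The forecast of 2.05 Å for C2-N5 is 0.10 Å longer than the calculated value and counts as a hit. Next I ask where H8 sits on its way to carbon. The same structure shows a C9-H8 distance of 1.79 Å. On that contact, the forecast of 1.45 Å for C9-H8 is 0.34 Å shorter than the calculated value. And the bond that H8 must leave? It stands at an N8-H8 distance of 1.08 Å, against an N8-H8 distance of 1.02 Å at the reactant end of the path.

Lengths are one measure. I want bond orders too, and a convention for them: the bond orders are of Wiberg's kind, in the IAO basis and the charges are IAO charges, at B3LYP-D3(BJ)/def2-SVP. For the nitrogen attack, C2-N5 has covered 44% of the way to its product bond order at the transition state. For the hydrogen arriving at carbon, C9-H8 has covered 15% of the way to its product bond order. For the hydrogen leaving nitrogen, N8-H8 has covered 17% of the way to its product bond order. So the forecaster's guess that the proton transfer would run in front does not hold: the C2-N5 bond leads. Over all three, the three forming and breaking bonds have made 25% of their change in bond order on average. That brings me to the position of the saddle point on the path, where the blind forecast that the transition state would be central does not hold: the transition state is early.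

I check the motion at the saddle point as well. The vibrational analysis yields a single imaginary frequency of 474i cm-1. Within it, of the stretching of the three forming and breaking bonds in the imaginary mode, C2-N5 makes up 53%, and of the stretching of the three forming and breaking bonds in the imaginary mode, N8-H8 makes up 6%.

Now energies. I fix the convention before any of them: the level is ωB97M-V/def2-TZVP//B3LYP-D3(BJ)/def2-SVP in the gas phase and the energies are given in electronic energy, unless something else is named; a barrier is counted from the complex of the two partners. What does the far end of the path look like? The step comes with a reaction energy of -39.9 kcal/mol in electronic energy between the minima at the two ends of the path at ωB97M-V/def2-TZVP//B3LYP-D3(BJ)/def2-SVP in the gas phase.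

What does the saddle point cost each molecule? Here the 5.4 kcal/mol of electronic energy to distort partner A, the 17.7 kcal/mol of electronic energy to distort partner B and the electronic interaction energy of -11.8 kcal/mol between them add up to the barrier of 11.3 kcal/mol in electronic energy above the separated molecules at B3LYP-D3(BJ)/def2-SVP in the gas phase.

The last question is the height of the climb from the complex. The computed answer is a barrier of 23.1 kcal/mol in electronic energy above the complex of the two partners at ωB97M-V/def2-TZVP//B3LYP-D3(BJ)/def2-SVP in the gas phase. The blind forecast of 27.0 kcal/mol for the barrier in electronic energy above the complex of the two partners at ωB97M-V/def2-TZVP//B3LYP-D3(BJ)/def2-SVP in the gas phase lies 3.9 kcal/mol over the calculated value.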